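Here is today's case, class: `[H]/N=[C:9]1/CO[CH:1]([CH3:2])[O:3]1>>[H]/N=[C:9](/CO[CH:1]=[O:3])[CH3:2]`. The forecaster's first thought on seeing these structures was that a methyl group would hop across an oxygen bridge.

Read the drawing with me. On the left you have a five-membered ring made of C9, a methylene carbon, a ring oxygen, C1 and O3. C9 carries the imine nitrogen, and C1 carries the methyl carbon C2 and one hydrogen. On the right the ring is gone: C9 holds C2, and C1 is a formate carbon bonded to the chain oxygen and doubly bonded to O3. What has to change? C2-C9 forms, C2-C1 breaks and C9-O3 breaks, while C1-O3 rises to a double bond. At the transition state the reacting atoms form a ring of four atoms: C2, C1, O3 and C9.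

How hard should that be? The forecaster reasoned that the methyl group would have to be partly bonded to two carbons with an oxygen between them. It thought that this geometry would force poor overlap and make the shift intrinsically difficult. It also judged that C9 could offer some help by accepting the incoming group. From these arguments the forecaster guessed a figure for the barrier.

What of the geometry? At the saddle point the forecaster expected C2-C1 to be stretched and C2-C9 to be longer still. It reasoned that the methyl group should reach C9 only as C9-O3 gave way. It assumed that bond breaking and bond making would both be under way at that point. The forecaster concluded that the transition state should sit midway along the path.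

Now for the calculation. Energies are given in electronic energy at ωB97M-V/def2-TZVP//B3LYP-D3(BJ)/def2-SVP in the gas phase, unless something else is named, and a barrier is counted from the minimum at the reactant end of the path. How high is the climb? The calculation gives a barrier of 97.4 kcal/mol in electronic energy above the minimum at the reactant end of the path at ωB97M-V/def2-TZVP//B3LYP-D3(BJ)/def2-SVP in the gas phase. The blind forecast of 60.0 kcal/mol for the barrier in electronic energy above the minimum at the reactant end of the path at ωB97M-V/def2-TZVP//B3LYP-D3(BJ)/def2-SVP in the gas phase lies 37.4 kcal/mol under the calculated value. For the step as a whole you get a reaction energy of -1.1 kcal/mol in electronic energy between the minima at the two ends of the path at ωB97M-V/def2-TZVP//B3LYP-D3(BJ)/def2-SVP in the gas phase.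

Now turn to the geometry. Take the two carbon-carbon bonds at the ends of the path: you find C2-C1 at 1.52 Å at the reactant end of the path and C2-C9 at 1.51 Å at the product end of the path. The optimised structure has C2-C9 at 2.17 Å at the transition state. The forecast of 2.20 Å for C2-C9 is 0.03 Å longer than the calculated value and counts as a hit. The other carbon-carbon bond shows C2-C1 at 1.98 Å. The forecast of 2.02 Å for C2-C1 is 0.04 Å longer than the calculated value and counts as a hit. And the third bond? For it you have C9-O3 at 1.36 Å at the reactant end of the path and C9-O3 at 2.03 Å at the transition state.

How far has each bond come? By bond order is meant the Wiberg bond order in the IAO basis, by charge the IAO charge, at B3LYP-D3(BJ)/def2-SVP. The two carbon-carbon bonds show a C2-C9 bond order of 0.31 at the transition state and a C2-C1 bond order of 0.47. Around O3 you read a C9-O3 bond order of 0.28 and a C1-O3 bond order of 1.39. The bond order of C2-C1 at the transition state, 0.47, is larger than that of C9-O3, 0.28. O3 itself carries a charge of -0.36 e on O3 at the reactant end of the path and a charge of -0.51 e on O3 at the transition state. C2 carries a charge of -0.41 e on C2 at the reactant end of the path and a charge of -0.55 e on C2 at the transition state.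

In terms of progress, C2-C9 has made 30% of its change in bond order. C2-C1 has made 53% of its change in bond order, and C9-O3 has made 74% of its change in bond order. Along the path C9-O3 changes before C2-C9, and the path has a single stage. On average the three forming and breaking bonds stand at 52% of their change in bond order at the transition state. Where does that place the transition state? The blind forecast that the transition state would be central holds: this is a central transition state.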